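`C[C:8]#[CH:1].FC(F)(F)c1ccc([S:3][OH:6])cc1`

As drawn, the inner alkyne carbon C8 of `[CH:1]#[C:8]C` bears a methyl group, and the terminal alkyne carbon C1 bears one hydrogen. In `[OH:6][S:3]c1ccc(C(F)(F)F)cc1`, the sulfur S3 bears the oxygen O6, which holds the hydrogen H6, and S3 is also bound to a six-membered aromatic ring. That ring carries a trifluoromethyl group on the carbon opposite the one attached to S3. The labelled reaction is `C[C:8]#[CH:1].FC(F)(F)c1ccc([S:3][OH:6])cc1>>C[C:8](=[CH2:1])[S@:3](c1ccc(C(F)(F)F)cc1)=[O:6]`. As drawn, from left to right, this step is a syn addition of a sulfenic acid to an alkyne over five centres, giving the vinyl sulfoxide.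

Two bonds form and one breaks. The new bond C8-S3 joins the two molecules at the alkyne carbon that bears the methyl group. The bond O6-H6 breaks, and H6 goes to the terminal carbon, where the new bond C1-H6 forms. The triple bond C1-C8 drops to a double bond. In the product, `[CH2:1]=[C:8](C)[S@@:3](=[O:6])c1ccc(C(F)(F)F)cc1`, C1 is a methylene end with two hydrogens, and C8 bears the methyl group and sulfur on the new alkene. S3 now has three substituents, namely C8, the aromatic ring and O6, with oxygen drawn doubly bound to sulfur and the sulfur centre drawn with a defined configuration.

Counted from the separated molecules: electronic energies, gas phase, geometries from B3LYP-D3(BJ)/def2-SVP throughout. This step's barrier reads 7.3 kcal/mol at B3LYP-D3(BJ)/def2-SVP and 13.5 kcal/mol at ωB97M-V/def2-TZVP, a move by +6.2 kcal/mol. The moves of 338 steps computed alike in its class have the median +6.1 kcal/mol; eight of ten moves range from +5.4 kcal/mol to +6.8 kcal/mol: this step lies inside that span. Take what B3LYP-D3(BJ)/def2-SVP gives for the barrier of a next step computed alike, add the class's median, and the result estimates the ωB97M-V/def2-TZVP barrier within an allowance of 0.7 kcal/mol: eight of ten or more of the counted steps lay inside. Left as it stands, this step's 7.3 kcal/mol at B3LYP-D3(BJ)/def2-SVP lies 6.2 kcal/mol from its barrier at ωB97M-V/def2-TZVP; with the median added the sum reads 13.4 kcal/mol and misses by 0.1 kcal/mol: within the allowance. The 338 steps counted include this step.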